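`[CH:7]#[N+:8][S-:6].CO[CH:5]=[CH2:2]>>CO[C@@H:5]1[CH:7]=[N:8][S:6][CH2:2]1`

`C[C:7]#[N+:8][S-:6].CO[CH:5]=[CH2:2]>>CO[C@H:5]1[C:7](C)=[N:8][S:6][CH2:2]1`

Read from left to right, both reactions drawn here are of one class: each is a 1,3-dipolar cycloaddition of a nitrile sulfide to an alkene.

Same in both reactions: the alkene, methyl vinyl ether, with the methoxy group on C5 and C2 as a methylene end. Same too is the chain C7, N8, S6 of the nitrile sulfide, with C7 triply bonded to N8, N8 carrying the formal plus charge and S6 the formal minus charge. In the hydrogen member and the methyl member alike, two bonds form: C7-C5 and S6-C2. C5-C2 drops to a single bond, and C7-N8 goes from triple to double. No bond breaks. The one change is the group on C7: a hydrogen in the hydrogen member, a methyl group in the methyl member. It sits directly on an atom that gains a bond. The products are five-membered rings of three carbons, one nitrogen and one sulfur, with the methoxy group on a ring carbon and the varied group on the carbon of the ring's carbon-nitrogen double bond.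

A gap is called only where it is larger than 1.0 kcal/mol; both members' barriers are counted from the separated molecules; the geometries come from B3LYP-D3(BJ)/def2-SVP for both levels; every barrier below is an electronic energy in the gas phase. At B3LYP/def2-SVP, the hydrogen member has a barrier of 14.9 kcal/mol and the methyl member one of 16.4 kcal/mol; the hydrogen member's is the lower by 1.5 kcal/mol. At B3LYP-D3(BJ)/def2-SVP the calculation gives 8.5 kcal/mol for the hydrogen member and 8.7 kcal/mol for the methyl member; the gap, 0.2 kcal/mol, is too close to call. From B3LYP/def2-SVP to B3LYP-D3(BJ)/def2-SVP the hydrogen member's barrier moves by -6.4 kcal/mol and the methyl member's by -7.7 kcal/mol: the gap (the methyl member's barrier less the hydrogen member's) goes from +1.5 kcal/mol to +0.2 kcal/mol and so moves by 1.3 kcal/mol. Among 522 counted pairs that 364 reactions of the class form, by size, the median move is 9.3 kcal/mol for a barrier and 0.6 kcal/mol for a gap, and eight gaps of ten move by 1.8 kcal/mol or less; among the 317 pairs with a called gap at B3LYP/def2-SVP the order is the same at B3LYP-D3(BJ)/def2-SVP for 227, the other way round for 8 and too close to call for 82; the count holds this pair too. Where a further pair of the class comes in, the gap at B3LYP/def2-SVP carries over to B3LYP-D3(BJ)/def2-SVP as it is, within 1.8 kcal/mol in eight cases of ten; against a gap's 0.6 kcal/mol, a barrier's own median move is 9.3 kcal/mol: twice as much or more; how true either level is lies outside these numbers. With 1.3 kcal/mol, the move of this pair's gap lies within the 1.8 kcal/mol that eight of ten keep; the hydrogen member has the lower barrier at B3LYP/def2-SVP; at B3LYP-D3(BJ)/def2-SVP the two are too close to call.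

How often such an estimate holds was counted on some computed cases of the class; for further cases it may hold less often.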